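What can be trusted before any calculation? Only the drawings. `C/[N+:2]([CH2-:1])=[CH:3]\c1ccccc1` has a methyl group on N2, a bare methylene end at C1 and a phenyl group on C3, with a formal plus charge on N2 and a formal minus charge on C1. `FC(F)[C:4]#[CH:7]` carries a difluoromethyl group on C4 and a hydrogen on C7.

Which ends can meet? Two pairings are open. On the substituted carbon at substituted carbon path, C3-C4 and C1-C7 form, and the product is `C[N:2]1[CH2:1][CH:7]=[C:4](C(F)F)[C@H:3]1c1ccccc1`. On the substituted carbon at unsubstituted carbon path, C3-C7 and C1-C4 form, and the product is `C[N:2]1[CH2:1][C:4](C(F)F)=[CH:7][C@H:3]1c1ccccc1`. Each product is a five-membered ring that holds N2, and on both paths C3-N2 drops to a single bond and C4-C7 drops from a triple to a double bond.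

What could be guessed from the drawings alone? The forecaster reasoned that the phenyl group would spread the charge at C3 and that C1 would be the end with the greater nucleophilic bite. It thought that the difluoromethyl group would let C4 carry negative charge and that a nucleophile should attack the terminal C7. Pairing C1 with C7 would give the substituted carbon at substituted carbon path. The forecaster expected that this path would have the lower barrier.

Unless something else is named, barriers are counted from the separated molecules and given in electronic energy, in the gas phase, at ωB97M-V/def2-TZVP//B3LYP-D3(BJ)/def2-SVP. On the barriers themselves, the blind forecast that the substituted carbon at substituted carbon path would have the lower barrier does not hold: the barrier in electronic energy above the separated molecules at ωB97M-V/def2-TZVP//B3LYP-D3(BJ)/def2-SVP in the gas phase on the substituted carbon at substituted carbon path, -5.9 kcal/mol, and that on the substituted carbon at unsubstituted carbon path, -5.8 kcal/mol, are about the same.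

How wide is the gap between them? The barrier in electronic energy above the separated molecules at ωB97M-V/def2-TZVP//B3LYP-D3(BJ)/def2-SVP in the gas phase of the substituted carbon at unsubstituted carbon path and that of the substituted carbon at substituted carbon path lie 0.1 kcal/mol apart, which counts as about the same. Can one path be singled out at that distance? The substituted carbon at substituted carbon path and the substituted carbon at unsubstituted carbon path lie too close to name a winner.

The saddle points themselves have to be inspected next. On each path the reacting atoms form a ring of five atoms. By bond order is meant the Wiberg bond order in the IAO basis, at B3LYP-D3(BJ)/def2-SVP. What has happened to the new bonds on the path that joins C3 to C4? C3-C4 has made 12% of its change in bond order at the transition state of the substituted carbon at substituted carbon path, and C1-C7 has made 16% of its change in bond order. On average the two forming bonds stand at 14% of their change in bond order.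

The rival path needs the same check. C3-C7 has made 16% of its change in bond order at the transition state of the substituted carbon at unsubstituted carbon path, and C1-C4 has made 15% of its change in bond order. C3-C7 and C1-C4 are about equally far along at the transition state of the substituted carbon at unsubstituted carbon path. On average the two forming bonds stand at 16% of their change in bond order at the transition state of the substituted carbon at unsubstituted carbon path.

Do these shares set the two saddle points apart? The mean share of their change in bond order that the two forming bonds have made at the transition state of the substituted carbon at substituted carbon path, 14%, and that at the transition state of the substituted carbon at unsubstituted carbon path, 16%, are about the same. How evenly do the two new bonds form on each path? The synchronicity at the transition state of the substituted carbon at unsubstituted carbon path, 1.00, is larger than that at the transition state of the substituted carbon at substituted carbon path, 0.85. And where do the saddle points stand along their paths? The transition state is early in both paths.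

Do the products set the paths apart? The reaction energy in electronic energy between the separate, relaxed molecules of the two sides at ωB97M-V/def2-TZVP//B3LYP-D3(BJ)/def2-SVP in the gas phase on the substituted carbon at substituted carbon path, -95.8 kcal/mol, and that on the substituted carbon at unsubstituted carbon path, -95.0 kcal/mol, are about the same.

One further pair of barriers remains to be examined. The barrier in electronic energy above the separated molecules at B3LYP-D3(BJ)/def2-SVP in the gas phase on the substituted carbon at substituted carbon path, -8.2 kcal/mol, and that on the substituted carbon at unsubstituted carbon path, -7.5 kcal/mol, are about the same.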